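Start with what is drawn. The nitrile oxide `O=[N+]([O-])c1ccc([C:7]#[N+:3][O-:5])cc1` has its reacting carbon C7 bonded directly to a benzene ring that carries a nitro group at the para position; C7 is joined to N3, and N3 to the terminal oxygen O5. The alkyne `COC(=O)[C:6]#[C:1]C(F)(F)F` has a methyl ester group on C6 and a trifluoromethyl group on C1. In the product `COC(=O)[c:6]1[o:5][n:3][c:7](-c2ccc([N+](=O)[O-])cc2)[c:1]1C(F)(F)F` the bonds C7-C1 and O5-C6 are new bonds, so a five-membered isoxazole ring closes, with the trifluoromethyl group next to the aryl-bearing carbon and the ester group next to the ring oxygen.

From the structures alone, the forecaster reasoned that both partners are electron-poor. It thought that this mismatch should push the barrier up somewhat compared with an alkyne carrying a donor group. The forecaster expected a dispersion-corrected functional to steady the compact transition state a little. For the energy released, the forecaster argued that two pi bonds would be traded for two sigma bonds with no bond broken outright, and that the new ring would add its own gain. It expected the substituents to change this sum only slightly, so a strongly downhill step should result.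

Now to the computed energies, and a word on how they are quoted: the level is ωB97M-V/def2-TZVP//B3LYP-D3(BJ)/def2-SVP in the gas phase and the energies are given in electronic energy, unless something else is named; a barrier is counted from the separated molecules. For the climb to the saddle point, where the reacting atoms form a ring of five, the calculation finds a barrier in electronic energy above the separated molecules at ωB97M-V/def2-TZVP//B3LYP-D3(BJ)/def2-SVP in the gas phase that comes to 9.8 kcal/mol. The blind forecast of 15.0 kcal/mol for the barrier in electronic energy above the separated molecules at ωB97M-V/def2-TZVP//B3LYP-D3(BJ)/def2-SVP in the gas phase lies 5.2 kcal/mol over the calculated value. On the product side there is a -88.2 kcal/mol reaction energy in electronic energy between the separate, relaxed molecules of the two sides at ωB97M-V/def2-TZVP//B3LYP-D3(BJ)/def2-SVP in the gas phase. Against that figure, the blind forecast of -72.0 kcal/mol for the reaction energy in electronic energy between the separate, relaxed molecules of the two sides at ωB97M-V/def2-TZVP//B3LYP-D3(BJ)/def2-SVP in the gas phase lies 16.2 kcal/mol over the calculated value.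

The same saddle point can be quoted with other numbers: on the geometries optimised at B3LYP-D3(BJ)/def2-SVP, the saddle point's and those of the minima on both sides, the barrier in electronic energy above the separated molecules in the gas phase comes to 6.1 kcal/mol at B3LYP-D3(BJ)/def2-SVP, 11.1 kcal/mol at ωB97X-D/6-311+G(d,p), 9.6 kcal/mol at ωB97X-D/def2-SVP and 9.8 kcal/mol at ωB97M-V/def2-TZVP. Taking the geometry's own method as the starting point, in electronic energy in the gas phase, the change from B3LYP-D3(BJ)/def2-SVP to ωB97X-D/def2-SVP//B3LYP-D3(BJ)/def2-SVP raises the barrier, counted from the separated molecules, by 3.4 kcal/mol. With the other basis set, in electronic energy in the gas phase, the change from B3LYP-D3(BJ)/def2-SVP to ωB97X-D/6-311+G(d,p)//B3LYP-D3(BJ)/def2-SVP raises the barrier, counted from the separated molecules, by 4.9 kcal/mol.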